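Student: What happens to the atoms in this step, and how high is its barrier?

Tutor: Start with the groups on the reacting atoms, which you can read straight from the drawing: `COC(=O)[C:7]1=[C:5]([N+](=O)[O-])[C@H:8]2O[C@@H:9]1[CH:6]=[CH:2]2>>COC(=O)[c:7]1[c:5]([N+](=O)[O-])[cH:8]o[cH:9]1.[CH:2]#[CH:6]`. As drawn, from left to right, this step is a retro-Diels-Alder loss of an alkyne from a 7-oxanorbornadiene to a furan.

The reactant is a bicycle: a six-membered carbon ring spanned by one oxygen bridge. C8 and C9 are the bridgehead carbons, and each carries one hydrogen and the bridging oxygen. The ring holds two carbon-carbon double bonds, and they carry different things. In C5-C7, C5 bears the nitro group and C7 bears the methyl ester group, with no hydrogen on either carbon. In C6-C2, each carbon bears one hydrogen and nothing else. Now look at the bridgeheads. C8 is bonded to C5 and to C2, while C9 is bonded to C7 and to C6. Each bridgehead therefore has one neighbour on the substituted side and one on the unsubstituted side.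

Two bonds break: C8-C2 and C9-C6. They are the two links that tie the unsubstituted pair of carbons to the bridgeheads, so C2 and C6 leave as the alkyne, and C6-C2 rises to a triple bond. Both carbon-oxygen bonds of the bridge stay in place. C8-C5 and C7-C9 each rise to a double bond, and C5-C7 drops to a single bond. What remains is a new five-membered furan ring, with the oxygen between C8 and C9, and with the nitro and ester groups on neighbouring ring carbons.

Electronic energies in the gas phase, barriers from the reactant at its lowest located minimum; both levels on geometries from B3LYP-D3(BJ)/def2-SVP. -1.6 kcal/mol: by so much this step's barrier moves from B3LYP-D3(BJ)/def2-SVP, 36.6 kcal/mol, to B3LYP-D3(BJ)/def2-TZVP, 35.0 kcal/mol. The class's own record, 153 steps computed alike: a median move of -1.6 kcal/mol, eight of ten from -2.4 kcal/mol to -1.2 kcal/mol: this step lies inside that span. Add the class's median to a barrier at B3LYP-D3(BJ)/def2-SVP: in eight of ten or more of these steps the sum lay within 0.8 kcal/mol of the barrier at B3LYP-D3(BJ)/def2-TZVP; on a next step of the class allow for as much. For this step too the sum came within the allowance: 35.0 kcal/mol, 0.0 kcal/mol from its barrier at B3LYP-D3(BJ)/def2-TZVP.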